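`O=C1CC[N+:8](=[CH2:2])[N-:7]1.C1CC1[CH:4]=[CH2:1]>>O=C1CC[N:8]2[CH2:2][CH2:1][C@H:4](C3CC3)[N:7]12`

`O=C1CC[N+:8](=[CH2:2])[N-:7]1.COC(=O)[CH:4]=[CH2:1]>>COC(=O)[C@H:4]1[N:7]2C(=O)CC[N:8]2[CH2:2][CH2:1]1`

As drawn, from left to right, either reaction is a 1,3-dipolar cycloaddition of an azomethine imine to an alkene.

A single change separates the two structures: the cyclopropyl member carries a cyclopropyl ring on C4 of the alkene, where the methoxycarbonyl member carries a methoxycarbonyl group, joined through its carbonyl carbon. The azomethine imine is the same molecule in both members. It is a five-membered ring of two adjacent nitrogens, a carbonyl group and two methylene groups. Its positively charged nitrogen, N8, holds the exocyclic methylene carbon C2 by a double bond, and its negatively charged nitrogen, N7, is bonded to the ring carbonyl carbon. In each alkene, C1 is the unsubstituted methylene end of the double bond and C4 is the carbon that bears the group. In both members two bonds form: C2-C1 joins the two methylene ends, and N7-C4 joins the negatively charged nitrogen to the substituted alkene carbon. No bond breaks. The C2-N8 bond drops to a single bond, and the C1-C4 bond drops to a single bond. The changed group thus sits directly on C4, an atom that gains a bond. Each product is a neutral bicycle of two five-membered rings that share a nitrogen-nitrogen bond. In each product, C4 is a stereocentre that bears the group.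

No lower barrier is named where the two lie within 1.0 kcal/mol; either member's barrier starts from the separated molecules; one set of geometries, from B3LYP-D3(BJ)/def2-SVP, serves both levels; the kind of energy and the medium stay the same throughout: electronic energy, in the gas phase.

The barriers at M06-2X/def2-TZVP are 8.5 kcal/mol for the cyclopropyl member and 3.0 kcal/mol for the methoxycarbonyl member; the gap is 5.5 kcal/mol, and the lower barrier is the methoxycarbonyl member's.

At ωB97M-V/def2-TZVP one finds a barrier of 7.7 kcal/mol for the cyclopropyl member and of 2.7 kcal/mol for the methoxycarbonyl member; between the two lies a gap of 5.0 kcal/mol, the methoxycarbonyl member being the lower.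

Set against M06-2X/def2-TZVP, ωB97M-V/def2-TZVP moves the cyclopropyl member's barrier by -0.8 kcal/mol and the methoxycarbonyl member's by -0.3 kcal/mol; the gap between the two, counted as the methoxycarbonyl member's barrier less the cyclopropyl member's, changes from -5.5 kcal/mol to -5.0 kcal/mol, by 0.5 kcal/mol.

Over 242 counted pairs, made of 267 reactions of this class, a gap moves by 0.2 kcal/mol in the median where a barrier moves by 0.7 kcal/mol (sizes alone), and by 0.4 kcal/mol or less in eight pairs of ten; 189 of the pairs have a gap that is called at M06-2X/def2-TZVP: at ωB97M-V/def2-TZVP the order is kept in 182 of these, turned round in none and too close to call in 7; this pair is one of those counted.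

Turning to a further pair of the class, take the gap at M06-2X/def2-TZVP as the estimate of the gap at ωB97M-V/def2-TZVP, usually to within 0.4 kcal/mol; against a gap's 0.2 kcal/mol, a barrier's own median move is 0.7 kcal/mol: twice as much or more; these numbers are on the change of level alone, not on how true either level is.

Worked on this pair: a move of 0.5 kcal/mol, beyond the allowance of 0.4 kcal/mol; the methoxycarbonyl member has the lower barrier at M06-2X/def2-TZVP and at ωB97M-V/def2-TZVP alike: the order holds.

How often such an estimate holds was counted on some computed cases of the class; for further cases it may hold less often.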